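`CC(=O)c1ccc(/[CH:2]=[CH:9]/[CH2:7][Se@@:8](C)=[O:5])cc1`

Start with the drawn structures. C2 bears the aryl ring with the para acetyl group and is double-bonded to C9. C9 joins the methylene C7, and C7 carries Se8. Se8 holds a methyl group and O5. As a reaction: `CC(=O)c1ccc(/[CH:2]=[CH:9]/[CH2:7][Se@@:8](C)=[O:5])cc1>>CC(=O)c1ccc([C@@H:2]([CH:9]=[CH2:7])[O:5][Se:8]C)cc1`.

As drawn, from left to right, this step is a [2,3]-sigmatropic rearrangement of an allylic sulfoxide or selenoxide (the Mislow-Evans type).

Reading the two sides: C2-O5 forms and C7-Se8 breaks. C2-C9 drops to a single bond, C9-C7 rises to a double bond, and Se8-O5 drops to a single bond. At the transition state the reacting atoms form a ring of five atoms: O5, Se8, C7, C9 and C2.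

The forecaster reasoned that selenium forms long, weak bonds to carbon. It thought the polarised selenium-oxygen double bond would make the oxygen nucleophilic and the carbon-selenium bond easy to stretch. The aryl group on C2 should help too, since partial positive or radical character at C2 would spread into the ring. The forecaster expected a small cost for the partly lost conjugation of the alkene with the ring.

The forecaster reasoned that a strong new carbon-oxygen bond would more than repay the weak selenium-oxygen double bond. Against this it expected the lost conjugation, the change from an internal to a terminal alkene, and a weak selenium-oxygen single bond in the product to count. The forecaster concluded that the step should still be downhill on balance.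

Now the energies: here the level is ωB97M-V/def2-TZVP//B3LYP-D3(BJ)/def2-SVP in the gas phase, energies are told in electronic energy and a barrier is measured from the reactant at its lowest located minimum, save where something else is named. For the climb itself, the calculation gives a barrier that comes to 16.4 kcal/mol in electronic energy above the reactant at its lowest located minimum at ωB97M-V/def2-TZVP//B3LYP-D3(BJ)/def2-SVP in the gas phase. The blind forecast of 14.0 kcal/mol for the barrier in electronic energy above the reactant at its lowest located minimum at ωB97M-V/def2-TZVP//B3LYP-D3(BJ)/def2-SVP in the gas phase lies 2.4 kcal/mol under the calculated value.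

Next on the ladder comes a barrier that comes to 15.8 kcal/mol in electronic energy with zero-point energy above the reactant at its lowest located minimum at ωB97M-V/def2-TZVP//B3LYP-D3(BJ)/def2-SVP in the gas phase. Then enthalpy gives a barrier that comes to 15.5 kcal/mol in enthalpy above the reactant at its lowest located minimum at ωB97M-V/def2-TZVP//B3LYP-D3(BJ)/def2-SVP in the gas phase. The free energy of activation is the gap in free energy between the saddle point and the reactant. The harmonic treatment yields a barrier that comes to 16.3 kcal/mol in free energy (harmonic, 1 atm) above the reactant at its lowest located minimum at ωB97M-V/def2-TZVP//B3LYP-D3(BJ)/def2-SVP in the gas phase. The low modes get their own treatment in a barrier that comes to 16.1 kcal/mol in free energy (low modes after Grimme, 1 atm) above the reactant at its lowest located minimum at ωB97M-V/def2-TZVP//B3LYP-D3(BJ)/def2-SVP in the gas phase. Changing the standard state gives a barrier that comes to 16.3 kcal/mol in free energy (harmonic, 1 M) above the reactant at its lowest located minimum at ωB97M-V/def2-TZVP//B3LYP-D3(BJ)/def2-SVP in the gas phase. The same switch for the low-mode value gives a barrier that comes to 16.1 kcal/mol in free energy (low modes after Grimme, 1 M) above the reactant at its lowest located minimum at ωB97M-V/def2-TZVP//B3LYP-D3(BJ)/def2-SVP in the gas phase.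

From where is all this counted? The minimum at the reactant end of the path is a starting point of its own, and it carries a barrier that comes to 16.4 kcal/mol in electronic energy above the minimum at the reactant end of the path at ωB97M-V/def2-TZVP//B3LYP-D3(BJ)/def2-SVP in the gas phase.

Now the end of the step. The step has a reaction energy that comes to -12.7 kcal/mol in electronic energy between the minima at the two ends of the path at ωB97M-V/def2-TZVP//B3LYP-D3(BJ)/def2-SVP in the gas phase. It also has a reaction energy that comes to -12.7 kcal/mol in electronic energy between the reactant and the product, each at its lowest located minimum at ωB97M-V/def2-TZVP//B3LYP-D3(BJ)/def2-SVP in the gas phase. It has a reaction energy that comes to -13.8 kcal/mol in electronic energy between the minima at the two ends of the path at B3LYP-D3(BJ)/def2-SVP in the gas phase. The blind forecast of -9.0 kcal/mol for the reaction energy in electronic energy between the reactant and the product, each at its lowest located minimum at ωB97M-V/def2-TZVP//B3LYP-D3(BJ)/def2-SVP in the gas phase lies 3.7 kcal/mol over the calculated value.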